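Read from the left-hand side of `C[C:5](=[O:9])/[CH:1]=[C:3](/c1ccncc1)[CH3:8]>>C/[C:5]([OH:9])=[CH:1]/[C:3](c1ccncc1)=[CH2:8]`, C3 bears a pyridyl ring and the methyl carbon C8, while C1 links C3 to the carbonyl carbon C5, which carries a second methyl group and O9. H8 sits on C8 on the left and on O9 on the right, so H8-C8 breaks and H8-O9 forms. C8-C3 and C1-C5 rise to double bonds as drawn, and C3-C1 and C5-O9 drop to single bonds.

The step drawn here, read from left to right, is a [1,5] sigmatropic shift of hydrogen from a methyl group, cis to the carbonyl group, to the oxygen of an enone or enal, giving a dienol.

The shift should need no intermediate but should require a planar arrangement that lets the methyl hydrogen reach the oxygen. The forecaster judged the move from carbon to oxygen a poor match of orbitals and distances. The forecaster reasoned that the strong carbon-hydrogen bond would be partly broken before the oxygen-hydrogen bond was well formed. The pyridyl ring on C3 should lend stabilization to the developing conjugated system. For the overall energy, the forecaster reasoned that giving up the carbonyl double bond would normally favour the keto form. It reasoned that conjugation across C5, C1, C3 and C8 and on into the pyridyl ring would offset part of that penalty. The dienol should therefore end above the enone.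

The setting, unless another is named: electronic energy, ωB97M-V/def2-TZVP//B3LYP-D3(BJ)/def2-SVP, the gas phase, with a barrier measured from the reactant at its lowest located minimum.

For the saddle point, the calculation arrives at a barrier that comes to 29.3 kcal/mol in electronic energy above the reactant at its lowest located minimum at ωB97M-V/def2-TZVP//B3LYP-D3(BJ)/def2-SVP in the gas phase. The blind forecast of 40.0 kcal/mol for the barrier in electronic energy above the reactant at its lowest located minimum at ωB97M-V/def2-TZVP//B3LYP-D3(BJ)/def2-SVP in the gas phase proved 10.7 kcal/mol too high.

Other kinds of energy can be quoted for this one saddle point. The first stop is a barrier that comes to 26.6 kcal/mol in electronic energy with zero-point energy above the reactant at its lowest located minimum at ωB97M-V/def2-TZVP//B3LYP-D3(BJ)/def2-SVP in the gas phase. The next is a barrier that comes to 25.9 kcal/mol in enthalpy above the reactant at its lowest located minimum at ωB97M-V/def2-TZVP//B3LYP-D3(BJ)/def2-SVP in the gas phase. The harmonic treatment then brings a barrier that comes to 27.7 kcal/mol in free energy (harmonic, 1 atm) above the reactant at its lowest located minimum at ωB97M-V/def2-TZVP//B3LYP-D3(BJ)/def2-SVP in the gas phase. Treating the low modes separately brings a barrier that comes to 27.4 kcal/mol in free energy (low modes after Grimme, 1 atm) above the reactant at its lowest located minimum at ωB97M-V/def2-TZVP//B3LYP-D3(BJ)/def2-SVP in the gas phase.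

The standard state of a free energy for a dissolved species is the reference concentration at which that species is counted, whereas a gas is referred to a reference pressure. With the molar standard state, the harmonic treatment yields a barrier that comes to 27.7 kcal/mol in free energy (harmonic, 1 M) above the reactant at its lowest located minimum at ωB97M-V/def2-TZVP//B3LYP-D3(BJ)/def2-SVP in the gas phase. The low-mode treatment on that footing yields a barrier that comes to 27.4 kcal/mol in free energy (low modes after Grimme, 1 M) above the reactant at its lowest located minimum at ωB97M-V/def2-TZVP//B3LYP-D3(BJ)/def2-SVP in the gas phase.

The electronic energy can also be followed across methods. Level after level on the same structures (the saddle point and the minima on both sides, from B3LYP-D3(BJ)/def2-SVP), the barrier in electronic energy above the reactant at its lowest located minimum in the gas phase reads 26.6 kcal/mol at B3LYP-D3(BJ)/def2-SVP, 31.5 kcal/mol at M06-2X/6-31G(d), 29.8 kcal/mol at ωB97X-D/6-311+G(d,p) and 29.3 kcal/mol at ωB97M-V/def2-TZVP. Against the method that supplied the geometries, with B3LYP-D3(BJ)/def2-SVP as the reference, M06-2X/6-31G(d)//B3LYP-D3(BJ)/def2-SVP gives a barrier, counted from the reactant at its lowest located minimum, that is 4.9 kcal/mol higher, in electronic energy in the gas phase. The corresponding comparison for the range-separated functional is this step's last on method: with B3LYP-D3(BJ)/def2-SVP as the reference, ωB97X-D/6-311+G(d,p)//B3LYP-D3(BJ)/def2-SVP gives a barrier, counted from the reactant at its lowest located minimum, that is 3.2 kcal/mol higher, in electronic energy in the gas phase.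

Four continuum treatments of the medium enter last, in two pairs. At B3LYP-D3(BJ)/def2-SVP, in electronic energy, a conductor-like polarizable continuum model of acetonitrile in place of the gas phase raises the barrier, counted from the reactant at its lowest located minimum, by 1.5 kcal/mol, and at B3LYP-D3(BJ)/def2-SVP, in electronic energy, the SMD (solvation model based on density) continuum model of acetonitrile in place of the gas phase raises the barrier, counted from the reactant at its lowest located minimum, by 1.4 kcal/mol. In the second pair, at B3LYP-D3(BJ)/def2-SVP, in electronic energy, a conductor-like polarizable continuum model of toluene in place of the gas phase moves the barrier, counted from the reactant at its lowest located minimum, by 0.8 kcal/mol: the two values count as about the same, and at B3LYP-D3(BJ)/def2-SVP, in electronic energy, the SMD (solvation model based on density) continuum model of toluene in place of the gas phase moves the barrier, counted from the reactant at its lowest located minimum, by 0.7 kcal/mol: the two values count as about the same.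

The step leads to the dienol. The path ends with a reaction energy that comes to 8.7 kcal/mol in electronic energy between the minima at the two ends of the path at ωB97M-V/def2-TZVP//B3LYP-D3(BJ)/def2-SVP in the gas phase. The geometry's own method gives a reaction energy that comes to 10.1 kcal/mol in electronic energy between the minima at the two ends of the path at B3LYP-D3(BJ)/def2-SVP in the gas phase. The step has a reaction energy that comes to 9.3 kcal/mol in electronic energy between the reactant and the product, each at its lowest located minimum at ωB97M-V/def2-TZVP//B3LYP-D3(BJ)/def2-SVP in the gas phase. The blind forecast of 9.0 kcal/mol for the reaction energy in electronic energy between the reactant and the product, each at its lowest located minimum at ωB97M-V/def2-TZVP//B3LYP-D3(BJ)/def2-SVP in the gas phase proved 0.3 kcal/mol too low, which counts as a hit.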